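The structures as drawn, `C1[C@H]([C@@H]2[C@@H](CN(C2)c2c(c3n(cc(C(=O)O)c(c3c(c2F)N)=O)C2CC2)F)C1)[N:5](CCC[CH2:2][Br:9])C>>c1(c(N)c2c(c(c1N1C[C@H]3[C@@H](C1)CC[C@H]3[N+:5]1(CCC[CH2:2]1)C)F)n(cc(C(=O)O)c2=O)C1CC1)F.[Br-:9]`, put a methyl group, a four-carbon chain and a ring carbon of a fused bicyclic amine on N5, and they put Br9 on C2, the terminal methylene of that same chain. The bicyclic amine carries, on its own ring nitrogen, a fused ring system with two fluorines, an amino group, a carboxylic acid and a cyclopropyl group. Between the two sides, N5-C2 forms and C2-Br9 breaks. In the product N5 bears a formal positive charge. The new ring in the product is five-membered, and bromide is the second product. In kind, the step is a displacement of bromide by an amine of the same chain, which closes a ring.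

From the structures alone, the forecaster reasoned that two neutral groups must become a separated cation and anion, and it expected that separation to be costly. It argued that bromide should be a good leaving group and that the tether should remove most of the entropy penalty. The forecaster judged that these factors should offset part of that cost. It expected C2-Br9 to be clearly stretched, because the charge separation should pay off only once bromide had largely left. It reasoned that N5-C2 should be forming but long, because the ring constraint and the substituted nitrogen should keep it from being shorter.

In the reactant the optimised structure has a C2-Br9 distance of 1.96 Å at the reactant end; in the product the computation finds N5-C2 of length 1.54 Å at the path's product end. The saddle point shows 2.02 Å for N5-C2 and 2.55 Å for C2-Br9 at the saddle point. The guess of 2.05 Å for N5-C2 was 0.03 Å too long. The forecast of 2.55 Å for C2-Br9 proved right to the printed digit. Two further numbers describe these bonds, and the bond orders are Wiberg's, from GFN2-xTB. The saddle point has a bond order of 0.35 for N5-C2 in the transition state beside a bond order of 0.52 for C2-Br9.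

What remains is the height of this step, and the scale is gas-phase free energy (298 K, 1 atm, Grimme's treatment of low modes), from the minimum on the reactant side, unless noted. The source of the geometries and energies is OrbMol v2, which is a neural network potential. The calculation gives a 26.4 kcal/mol barrier for this ring closure. The blind forecast of 21.0 kcal/mol for the barrier turned out 5.4 kcal/mol too low. For the balance of the step, the computed value is a reaction energy of 4.3 kcal/mol, between the path's two minima, where the products stay together as an ion pair. The barrier is that of one initial conformer. The potential was fitted to ωB97M-V/def2-TZVPD. The uphill reaction energy belongs to the gas phase. A polar solvent stabilises the ammonium and bromide ions, and there such a ring closure runs downhill.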